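`O=C(c1ccco1)[CH:1]=[CH2:9].C[C:5](=[O:10])[O:4][OH:2]`

I start with the bonds. O2 is the outer oxygen of the peracid `C[C:5](=[O:10])[O:4][OH:2]`, and it has to end up bridging C1 and C9 of the enone `O=C(c1ccco1)[CH:1]=[CH2:9]`. C9-O2 forms. C1-O2 forms. That closes a ring of three atoms in `O=C(c1ccco1)[C@H:1]1[CH2:9][O:2]1`. O2 must let go of what it holds now. O2-O4 breaks. O2-H2 breaks too. The hydrogen goes somewhere, and the drawn acid `C[C:5]([OH:10])=[O:4]` tells me where: H2-O10 forms, on the oxygen that was the carbonyl oxygen of the peracid.

The rest is bookkeeping of bond orders in the drawings. C9-C1 drops to a single bond. O4-C5 rises to a double bond. C5-O10 drops to a single bond. The two oxygens on C5 swap roles. The furyl ketone on C1 keeps its drawn bonds. In the transition state, the carbonyl group of the furyl ketone is s-cis to the reacting C9-C1 double bond.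

Now the questions. How high is the saddle point above the two molecules? Does one number answer that, or does the answer move with the method? Does a solvent model move it?

I need a convention before any energy: unless something else is named, an energy here is an electronic energy at ωB97M-V/def2-TZVP on geometries from B3LYP-D3(BJ)/def2-SVP in the gas phase, and a barrier is counted from the separated molecules. Under that convention the step has a barrier of 28.1 kcal/mol in electronic energy above the separated molecules at ωB97M-V/def2-TZVP//B3LYP-D3(BJ)/def2-SVP in the gas phase.

I keep the geometries and vary the level. Side by side, the barrier in electronic energy above the separated molecules in the gas phase, always with the saddle point and the minima on both sides as optimised at B3LYP-D3(BJ)/def2-SVP, comes to 15.3 kcal/mol at B3LYP-D3(BJ)/def2-SVP, 24.9 kcal/mol at ωB97X-D/6-311+G(d,p), 27.3 kcal/mol at ωB97X-D/def2-TZVP and 28.1 kcal/mol at ωB97M-V/def2-TZVP. Next I take each shift against the level that made the geometries. For one of them, in electronic energy in the gas phase, the change from B3LYP-D3(BJ)/def2-SVP to ωB97X-D/6-311+G(d,p)//B3LYP-D3(BJ)/def2-SVP raises the barrier, counted from the separated molecules, by 9.6 kcal/mol. With the other basis, in electronic energy in the gas phase, the change from B3LYP-D3(BJ)/def2-SVP to ωB97X-D/def2-TZVP//B3LYP-D3(BJ)/def2-SVP raises the barrier, counted from the separated molecules, by 12.1 kcal/mol.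

The medium comes at the end. I begin with acetonitrile. Going from the gas phase to a conductor-like polarizable continuum model of acetonitrile at B3LYP-D3(BJ)/def2-SVP, in electronic energy, moves the barrier, counted from the separated molecules, by 0.3 kcal/mol, which counts as about the same. With the other model of the same solvent, going from the gas phase to the SMD (solvation model based on density) continuum model of acetonitrile at B3LYP-D3(BJ)/def2-SVP, in electronic energy, moves the barrier, counted from the separated molecules, by 0.0 kcal/mol, which counts as about the same. Then toluene. Going from the gas phase to a conductor-like polarizable continuum model of toluene at B3LYP-D3(BJ)/def2-SVP, in electronic energy, moves the barrier, counted from the separated molecules, by 0.1 kcal/mol, which counts as about the same. And finally, going from the gas phase to the SMD (solvation model based on density) continuum model of toluene at B3LYP-D3(BJ)/def2-SVP, in electronic energy, moves the barrier, counted from the separated molecules, by 0.3 kcal/mol, which counts as about the same.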